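Look at the two molecules as drawn before you think of any energy. The diene `[CH2:3]=[CH:2][C:1](=[CH2:5])OC(C)=O` carries an acetate ester oxygen on C1, which lies between the methylene end C5 and C2. The alkene `[CH2:8]=[CH:7][N+](=O)[O-]` bears a nitro group on C7, and C8 is a plain methylene end. Which bonds must change? C3-C8 forms and C5-C7 forms, so a six-membered ring closes in the product `CC(=O)O[C:1]1=[CH:2][CH2:3][CH2:8][C@H:7]([N+](=O)[O-])[CH2:5]1`. C2-C1 rises to a double bond, and each of C3-C2, C1-C5 and C8-C7 drops to a single bond. At the saddle point the reacting atoms form a ring of six atoms, and the approach is endo.

How high would you put the barrier from the structures alone? The forecaster reasoned that the ester oxygen feeds the diene while the nitro group drains the alkene, so that the partners should be well matched. It reasoned further that this way of joining the ends pairs the mismatched orbital lobes, which should cost something. For the reaction energy the forecaster thought of two pi bonds traded for two sigma bonds, and it expected a strongly downhill step.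

Now you need a convention: energies are given in electronic energy at ωB97M-V/def2-TZVP//B3LYP-D3(BJ)/def2-SVP in the gas phase, unless something else is named, and a barrier is counted from the separated molecules. The calculation finds a 15.9 kcal/mol barrier in electronic energy above the separated molecules at ωB97M-V/def2-TZVP//B3LYP-D3(BJ)/def2-SVP in the gas phase. On that height, the blind forecast of 15.0 kcal/mol for the barrier in electronic energy above the separated molecules at ωB97M-V/def2-TZVP//B3LYP-D3(BJ)/def2-SVP in the gas phase came out 0.9 kcal/mol too low, which counts as a hit. The step ends with a reaction energy of -53.2 kcal/mol in electronic energy between the separate, relaxed molecules of the two sides at ωB97M-V/def2-TZVP//B3LYP-D3(BJ)/def2-SVP in the gas phase. The blind forecast of -39.0 kcal/mol for the reaction energy in electronic energy between the separate, relaxed molecules of the two sides at ωB97M-V/def2-TZVP//B3LYP-D3(BJ)/def2-SVP in the gas phase came out 14.2 kcal/mol too high.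

What happens when you change the kind of energy? With vibrations counted in, you meet a 17.7 kcal/mol barrier in electronic energy with zero-point energy above the separated molecules at ωB97M-V/def2-TZVP//B3LYP-D3(BJ)/def2-SVP in the gas phase, and next a 16.7 kcal/mol barrier in enthalpy above the separated molecules at ωB97M-V/def2-TZVP//B3LYP-D3(BJ)/def2-SVP in the gas phase. The same saddle point has a 31.7 kcal/mol barrier in free energy (harmonic, 1 atm) above the separated molecules at ωB97M-V/def2-TZVP//B3LYP-D3(BJ)/def2-SVP in the gas phase. The treatment after Grimme places each vibration's entropy between that of a harmonic oscillator and that of a free rotor, closer to the rotor the softer the vibration, while zero-point energy and enthalpy stay harmonic. Treated so, the step shows a 32.1 kcal/mol barrier in free energy (low modes after Grimme, 1 atm) above the separated molecules at ωB97M-V/def2-TZVP//B3LYP-D3(BJ)/def2-SVP in the gas phase. With the other standard state it is a 30.2 kcal/mol barrier in free energy (low modes after Grimme, 1 M) above the separated molecules at ωB97M-V/def2-TZVP//B3LYP-D3(BJ)/def2-SVP in the gas phase.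

And the level of theory? Here on the geometries optimised at B3LYP-D3(BJ)/def2-SVP, the saddle point's and those of the minima on both sides, the barrier in electronic energy above the separated molecules in the gas phase comes to 8.1 kcal/mol at B3LYP-D3(BJ)/def2-SVP, 10.2 kcal/mol at M06-2X/6-31G(d), 14.7 kcal/mol at M06-2X/def2-TZVP and 15.9 kcal/mol at ωB97M-V/def2-TZVP. Against the geometry's own level, in electronic energy in the gas phase, the change from B3LYP-D3(BJ)/def2-SVP to M06-2X/def2-TZVP//B3LYP-D3(BJ)/def2-SVP raises the barrier, counted from the separated molecules, by 6.6 kcal/mol. Last come the media: going from the gas phase to the SMD (solvation model based on density) continuum model of toluene at B3LYP-D3(BJ)/def2-SVP, in electronic energy, moves the barrier, counted from the separated molecules, by 0.2 kcal/mol, which counts as about the same. For the other solvent, going from the gas phase to the SMD (solvation model based on density) continuum model of acetonitrile at B3LYP-D3(BJ)/def2-SVP, in electronic energy, moves the barrier, counted from the separated molecules, by 0.8 kcal/mol, which counts as about the same.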